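What the forecaster could see was a drawing, the two bonds marked to break, the level and the medium; what it could not see was any number of the calculation. The step as drawn runs `O=[N+]([O-])c1ccc([C:3]2=[C:8](F)[C:6](=[O:5])[C:4](=[O:10])[O:2]2)cc1>>[O+:10]#[C-:4].O=[N+]([O-])c1ccc([C:3](=[O:2])[C:8](F)=[C:6]=[O:5])cc1`.

As drawn, from left to right, this step is a loss of carbon monoxide from a furan-2,3-dione to an alpha-oxoketene.

What does the drawing show? The reactant holds a five-membered ring. O2 joins C3 and C4 in that ring, C3 carries the nitrophenyl group and a double bond to C8, C8 carries fluorine, and C6 and C4 each carry a double-bonded oxygen, O5 and O10. Both bonds that break, O2-C4 and C4-C6, end at C4, so C4 leaves with O10 as carbon monoxide. What remains is an open chain running from O2 through C3 and C8 to C6 and O5. In that chain O2-C3 rises to a double bond, C8-C3 drops to a single bond, and C6-C8 rises to a double bond, while in the leaving carbon monoxide C4-O10 rises to a triple bond.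

What could someone holding only this drawing say of the barrier? The forecaster reasoned that the dione ring was loaded with electron-poor carbonyls and that the leaving fragment was an exceptionally stable small molecule. It judged that the fluorine on C8 should lower the barrier somewhat. It expected the same of the nitrophenyl group on C3, which should conjugate with the emerging ketone carbonyl.

What of the two breaking bonds at the transition state? The forecaster judged C4-C6 the weaker of the two because it sat between two carbonyl carbons. It expected that bond to be stretched considerably, since its cleavage should generate the ketene directly. The forecaster expected O2-C4 to lag behind it with a smaller stretch.

And the look of the transition state? The forecaster pictured one bond partly broken and the other only beginning to lengthen. It assumed a ring still largely intact. It concluded that the transition state would lie centrally along the path.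

Now the energies. Energies are given in free energy (low modes after Grimme, 1 atm) at ωB97M-V/def2-TZVP//B3LYP-D3(BJ)/def2-SVP in the gas phase and a barrier is counted from the reactant at its lowest located minimum, unless something else is named. For the step as a whole the calculation has a 6.6 kcal/mol reaction energy at ωB97M-V/def2-TZVP//B3LYP-D3(BJ)/def2-SVP in the gas phase, in free energy (low modes after Grimme, 1 atm), between the separate, relaxed molecules of the two sides. The transition state stands at a barrier of 28.1 kcal/mol at ωB97M-V/def2-TZVP//B3LYP-D3(BJ)/def2-SVP in the gas phase, in free energy (low modes after Grimme, 1 atm), above the reactant at its lowest located minimum. The blind forecast of 32.0 kcal/mol for the barrier in free energy (low modes after Grimme, 1 atm) above the reactant at its lowest located minimum at ωB97M-V/def2-TZVP//B3LYP-D3(BJ)/def2-SVP in the gas phase came out 3.9 kcal/mol too high.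

How far do the ring bonds stretch? On the oxygen side the path starts from O2-C4 measuring 1.39 Å at the reactant end of the path and reaches O2-C4 measuring 2.25 Å at the transition state. The forecast of 1.75 Å for O2-C4 came out 0.50 Å too short. The carbon side has C4-C6 measuring 1.56 Å at the reactant end of the path, and the optimised structure of the saddle point then has C4-C6 measuring 2.22 Å at the transition state. The forecast of 2.05 Å for C4-C6 came out 0.17 Å too short.

What shape has the path? The path runs in one stage, and the saddle point carries a single imaginary frequency of 152i cm-1. In that motion, O2-C4 makes up 28% of the stretching of the two breaking bonds in the imaginary mode, and C4-C6 makes up 72% of the stretching of the two breaking bonds in the imaginary mode.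

What has become of the other bonds at that point? By bond order is meant the Wiberg bond order in the IAO basis, by charge the IAO charge, at B3LYP-D3(BJ)/def2-SVP. The open chain shows an O2-C3 bond order of 1.63 at the transition state, a C8-C3 bond order of 1.14 and a C6-C8 bond order of 1.43. The two carbonyl groups of the ring show a C6-O5 bond order of 2.03 and a C4-O10 bond order of 2.46.

Where does the charge go? The path runs from a charge of -0.32 e on O2 at the reactant end of the path to a charge of -0.42 e on O2 at the transition state. Beside that stand a charge of 0.47 e on C4 at the reactant end of the path and a charge of 0.24 e on C4 at the transition state. The same two points give a charge of 0.27 e on C6 at the reactant end of the path and a charge of 0.42 e on C6 at the transition state.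

How far have the two ring bonds come? The bond order of C4-C6 at the transition state, 0.25, is larger than that of O2-C4, 0.15. O2-C4 stands at 86% of its change in bond order at the transition state, and C4-C6 stands at 71% of its change in bond order. Along the path C4-C6 lags behind O2-C4. The forecast that O2-C4 would be the one to lag does not hold. On average the two breaking bonds stand at 78% of their change in bond order at the transition state, and the pair has a synchronicity of 0.91 at the transition state. The blind forecast that the transition state would be central does not hold: the transition state is late.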